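Student: How high is the barrier for this step, and how much does that number differ from one level of theory to another?

Tutor: Let us begin with the drawing and take it slowly: `CC[C:3]#[N+:1][N-:8]C.c1ccc([N:5]=[C:2]=[S:7])cc1>>CC[c:3]1[n:1][n:8](C)/[c:2](=[N:5]/c2ccccc2)[s:7]1`. In the molecule on the left, C3 carries an ethyl group and N8 carries a methyl group, with N1 standing between them. C3 is triple-bonded to N1, N1 bears the formal positive charge and N8 bears the formal negative one. In its partner, a phenyl ring stands on N5, and C2 sits between N5 and S7 with a double bond to each.

Now read across to the right. Two bonds form, C3-S7 and N8-C2, and the product has a five-membered ring made of C3, N1, N8, C2 and S7. S7-C2 drops to a single bond, and C3-N1 drops to a double bond. The ethyl group stays on C3 and the methyl group stays on N8, while N5, with its phenyl ring, is drawn double-bonded to C2 outside the ring.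

As drawn, from left to right, this step is a 1,3-dipolar cycloaddition of a nitrile imine to an isothiocyanate.

The saddle point and the minima on both sides were optimised at B3LYP-D3(BJ)/def2-SVP in the gas phase. Every other level here is a single point on those same structures. Two questions are open. How high does the saddle point stand above the two separated molecules? And what does each further level give for that same saddle point?

For the energies, unless the sentence names something else, read every energy as electronic energy at B3LYP-D3(BJ)/def2-SVP in the gas phase and every barrier as measured from the separated molecules. For the saddle point, the calculation finds a 2.6 kcal/mol barrier in electronic energy above the separated molecules at B3LYP-D3(BJ)/def2-SVP in the gas phase. For the whole step from left to right, it has a reaction energy of -62.0 kcal/mol in electronic energy between the separate, relaxed molecules of the two sides at B3LYP-D3(BJ)/def2-SVP in the gas phase.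

Now keep the structures as they are. The saddle point then comes out with a 10.1 kcal/mol barrier in electronic energy above the separated molecules at B3LYP/def2-SVP//B3LYP-D3(BJ)/def2-SVP in the gas phase. The step as a whole comes to a reaction energy of -52.6 kcal/mol in electronic energy between the separate, relaxed molecules of the two sides at B3LYP/def2-SVP//B3LYP-D3(BJ)/def2-SVP in the gas phase. At B3LYP-D3(BJ)/def2-SVP, in electronic energy, the D3(BJ) dispersion term lowers the barrier, counted from the separated molecules, by 7.5 kcal/mol.

Next comes a second functional on the same basis set. Here the saddle point has a 5.1 kcal/mol barrier in electronic energy above the separated molecules at ωB97X-D/def2-SVP//B3LYP-D3(BJ)/def2-SVP in the gas phase, and the step as a whole has a reaction energy of -68.1 kcal/mol in electronic energy between the separate, relaxed molecules of the two sides at ωB97X-D/def2-SVP//B3LYP-D3(BJ)/def2-SVP in the gas phase. With B3LYP-D3(BJ)/def2-SVP as the reference, ωB97X-D/def2-SVP//B3LYP-D3(BJ)/def2-SVP gives a barrier, counted from the separated molecules, that is 2.5 kcal/mol higher, in electronic energy in the gas phase.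

Last comes a third functional, on another basis set. The saddle point now has a 7.3 kcal/mol barrier in electronic energy above the separated molecules at M06-2X/def2-TZVP//B3LYP-D3(BJ)/def2-SVP in the gas phase, and the step as a whole has a reaction energy of -63.8 kcal/mol in electronic energy between the separate, relaxed molecules of the two sides at M06-2X/def2-TZVP//B3LYP-D3(BJ)/def2-SVP in the gas phase. With B3LYP-D3(BJ)/def2-SVP as the reference, M06-2X/def2-TZVP//B3LYP-D3(BJ)/def2-SVP gives a barrier, counted from the separated molecules, that is 4.7 kcal/mol higher, in electronic energy in the gas phase.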